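Start at the reactant end of the path, with every bond still as drawn: `C/[CH:9]=[CH:7]\N.C[O:8][CH3:2]>>C[O:8][C@H:9](C)[C@H:7](N)[CH3:2]`. On the left you have two molecules. One holds the double bond C7-C9, with a methyl group on C9 and an amino group on C7. The other is dimethyl ether, where O8 carries C2 and another methyl carbon. Now read the right-hand side. You find one molecule, and its carbon chain runs through C2, C7 and C9. C7 carries the amino group and C2, while C9 carries its methyl group and O8. What has become of C2? It has left O8 and is bonded to C7, so C2-O8 breaks and C2-C7 forms. And O8? It keeps its other methyl group and is bonded to C9, so O8-C9 forms. That leaves C7-C9, which drops to a single bond. So you have two bonds forming and one breaking. In the calculation, the reacting atoms C2, O8, C9 and C7 form a ring of four atoms at the transition state.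

You need two conventions for the climb. The bond orders are of Wiberg's kind, in the IAO basis. The level is B3LYP-D3(BJ)/def2-SVP in the gas phase and the energies are given in electronic energy, unless something else is named; a barrier is counted from the complex of the two partners. The path runs in one stage.

Now keep your eye on C2-C7, O8-C9 and C2-O8. 24% into the stretch of the path in which the bonds change, the electronic energy at B3LYP-D3(BJ)/def2-SVP in the gas phase stands at 77.3 kcal/mol above the complex of the two partners; C2-C7 is 2.56 Å long (bond order 0.11), O8-C9 is 1.98 Å long (0.19), C2-O8 is 1.81 Å long (0.76).

Where does the transition state lie? The transition state comes at 45% of the stretch of the path in which the bonds change. How far have the forming and breaking bonds come there? The three forming and breaking bonds have made 48% of their change in bond order at the transition state, on average: by that measure (under 40% early, over 60% late) it is central; where it lies on the way, in per cent of the stretch, is another measure. And how high is it? The calculation finds a barrier in electronic energy above the complex of the two partners at B3LYP-D3(BJ)/def2-SVP in the gas phase that comes to 90.3 kcal/mol. Beside it stands a barrier in electronic energy above the complex of the two partners at ωB97M-V/def2-TZVP//B3LYP-D3(BJ)/def2-SVP in the gas phase that comes to 94.4 kcal/mol.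

Then return to C2-O8, the bond that breaks, with O8-C9 and C2-C7 beside it. 76% into the stretch of the path in which the bonds change, the electronic energy at B3LYP-D3(BJ)/def2-SVP in the gas phase stands at 66.1 kcal/mol above the complex of the two partners; C2-C7 is 2.19 Å long (bond order 0.76), O8-C9 is 1.55 Å long (0.85), C2-O8 is 2.16 Å long (0.10).

Note that the point at 76% of that stretch is not the path's end: its energy stands 83.4 kcal/mol above the minimum at the product end of the path. The calculation gives a reaction energy in electronic energy between the minima at the two ends of the path at B3LYP-D3(BJ)/def2-SVP in the gas phase that comes to -17.3 kcal/mol.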